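In `C=CC[N+:8](=[CH2:5])[O-:6].N#CC[CH:1]=[CH2:7]>>C=CC[N:8]1[CH2:5][CH2:7][C@@H:1](CC#N)[O:6]1`, an allyl group sits on N8, the formally positive nitrogen of the left-hand molecule, and a cyanomethyl group sits on C1 of its partner. The step drawn here, read from left to right, is a 1,3-dipolar cycloaddition of a nitrone to an alkene. The nitrone carries three substituents at N8: the allyl group, the methylene carbon C5 joined by a double bond, and the formally negative oxygen O6. The alkene partner is a nitrile whose double bond joins C1, which bears one hydrogen and the cyanomethyl group, to the terminal methylene carbon C7. The right-hand side is a single molecule, `C=CC[N:8]1[CH2:5][CH2:7][C@@H:1](CC#N)[O:6]1`, in which a five-membered ring runs through N8, C5, C7, C1 and O6 and closes back on N8. Two bonds are new: C5-C7 forms between the two methylene carbons, and O6-C1 forms between the oxygen and the substituted alkene carbon. C5-N8 drops to a single bond, and C7-C1 drops to a single bond. The formal charges on N8 and O6 are gone in the product, where N8 is a neutral ring nitrogen. C1 is a stereocentre in the product, drawn with one defined configuration. By reaction energy is meant the difference between the separate, relaxed molecules of the two sides; both levels are run on one set of geometries, from B3LYP-D3(BJ)/def2-SVP; all energies are electronic energies in the gas phase. The reaction energy of this step is -35.6 kcal/mol at B3LYP-D3(BJ)/def2-SVP, -39.0 kcal/mol at ωB97M-V/def2-TZVP, a shift of -3.4 kcal/mol. Among the 482 steps counted for this class, the same change of level shifts the reaction energy by -3.8 kcal/mol in the median, by -6.0 kcal/mol to -2.4 kcal/mol in eight of ten; this step is among those counted and lies inside that span. Given a further step of the class, take 3.8 kcal/mol off the value at B3LYP-D3(BJ)/def2-SVP, and the result estimates that step's reaction energy at ωB97M-V/def2-TZVP; 2.2 kcal/mol is the margin (how far that span reaches from its median); it is the shift's spread that the margin measures: how near either level comes to the true value is another matter. For this step the rule yields -35.6 kcal/mol less 3.8 kcal/mol, that is -39.4 kcal/mol; at ωB97M-V/def2-TZVP the calculation gives -39.0 kcal/mol, a gap of 0.4 kcal/mol, inside the margin.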